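As drawn, `C[C:5](=O)[NH:1][CH2:9]N>>[H]/[N:1]=[CH:9]\N.C[CH:5]=O` places N1 between two carbons: C5, the carbonyl carbon of an acetyl group, and C9, a methylene carbon that also bears an amino group. What changes in this step is this: a carbon-hydrogen bond forms, a carbon-hydrogen bond breaks, a carbon-nitrogen bond breaks and a carbon-nitrogen single bond becomes a double bond; the class of this step holds steps that start from one molecule, taken from two public data sets and computed anew, that share one pattern of such changes with it. The sorting looks at the changing bonds and at which of them share an atom, at nothing beyond in the molecule; the members hold up to 10 non-hydrogen atoms. The reactant `C[C:5](=O)[NH:1][CH2:9]N` is an amide, and its nitrogen N1 bears one hydrogen. Of the two hydrogens on C9, one is named H9, and this is the atom that changes partner. C9-H9 breaks and C5-H9 forms. In the same step N1-C5 breaks, and this is the amide linkage: with it gone, the acetyl carbon and the methylene carbon stand in separate molecules, and one molecule gives two. C9-N1 rises to a double bond. At the saddle point the reacting atoms N1, C5, H9 and C9 form a ring of four atoms. One product, `C[CH:5]=O`, is acetaldehyde, in which C5 bears the former H9 where the amide had N1, beside its methyl group and its oxygen. The other, `[H]/[N:1]=[CH:9]\N`, is formamidine, and what is new in it is the double bond between C9 and N1: C9 now bears that double bond, the amino group and one hydrogen, and N1 bears the double bond and one hydrogen. The two barriers told here count from the minimum at the reactant end of the path; in this class one molecule passes through the saddle point; all at B3LYP-D3(BJ)/def2-SVP, geometries and harmonic frequencies too, as an ideal gas at 298.15 K and 1 atm. To the electronic barrier are added the changes in zero-point energy and thermal enthalpy and the entropy term, which is minus the temperature times the change in entropy. For this step the calculation gives 66.9 kcal/mol in electronic energy and 64.8 kcal/mol in free energy: its correction is -2.1 kcal/mol. 83 steps of the class are counted: their median correction is -3.5 kcal/mol, and four of five run from -5.1 kcal/mol to -2.4 kcal/mol; this step's correction lies over that range. Taking 3.5 kcal/mol off the electronic barrier of each of these steps gave the one in free energy to within 1.6 kcal/mol in at least four cases in five: the margin to keep. Here: 63.4 kcal/mol with the median correction, 64.8 kcal/mol by the calculation: 1.4 kcal/mol apart, inside the margin; the margin is the longer of that range's two sides from the median, so a step beyond the end nearer the median can still lie inside it.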